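The bonds at stake in `COC(=O)[C:1]1=[C:7](c2cccc(F)c2)[CH2:4][C:8](=O)[O:6][CH2:3]1>>COC(=O)[C:1]([C:7](c1cccc(F)c1)=[CH2:4])=[CH2:3].O=[C:8]=[O:6]` are C4-C8 and C3-O6, both of which break. As drawn, from left to right, this step is a retro-hetero-Diels-Alder loss of carbon dioxide from a 3,6-dihydro-2-pyranone to a diene. The reactant, `COC(=O)[C:1]1=[C:7](c2cccc(F)c2)[CH2:4][C:8](=O)[O:6][CH2:3]1`, is a cyclic ester with a six-membered ring. In that ring C1 is double-bonded to C7, C7 is joined to the methylene carbon C4, C4 to the carbonyl carbon C8, C8 to the ring oxygen O6, O6 to the methylene carbon C3, and C3 to C1. C8 also carries the carbonyl oxygen outside the ring. C1 bears a methyl ester group, and C7 bears a phenyl ring with a fluorine meta to its point of attachment. Neither C1 nor C7 carries a hydrogen, whereas C3 and C4 each carry two. The product side holds two separate molecules. One is the diene `[CH2:3]=[C:1]([C:7](=[CH2:4])c1cccc(F)c1)C(=O)OC`, an open chain of four carbons in the sequence C3, C1, C7, C4, with methylene ends at C3 and C4. The other is carbon dioxide, `O=[C:8]=[O:6]`, made up of C8, O6 and the carbonyl oxygen of the reactant, with both oxygens bonded to C8. On the diene side, C1-C3 rises to a double bond and C4-C7 rises to a double bond. In the carbon dioxide, O6-C8 rises to a double bond. Between the two alkene carbons of the ring, C7-C1 drops to a single bond. Electronic energies in the gas phase are used throughout; the two levels differ in how the energy is computed, not in the structures: the geometries are those of B3LYP-D3(BJ)/def2-SVP; each reaction energy is taken between the separate, relaxed molecules of the two sides. This step's reaction energy reads 4.5 kcal/mol at B3LYP-D3(BJ)/def2-SVP and -2.0 kcal/mol at B3LYP-D3(BJ)/def2-TZVP; the shift is -6.5 kcal/mol; the two levels give the reaction energy opposite signs. Over 492 counted steps of this class, the shift has its median at -6.4 kcal/mol; -7.1 kcal/mol to -5.9 kcal/mol holds eight of ten; this step, one of those counted, lies inside that span. For a further step in this class, the estimate of the reaction energy at B3LYP-D3(BJ)/def2-TZVP is the value at B3LYP-D3(BJ)/def2-SVP less 6.4 kcal/mol, with a margin of 0.7 kcal/mol, as far as that span reaches from the median; what the margin covers is the shift's spread among the counted steps, not the error of either level. This step by the rule: 4.5 kcal/mol less 6.4 kcal/mol comes to -1.9 kcal/mol; at B3LYP-D3(BJ)/def2-TZVP the calculation gives -2.0 kcal/mol, a gap of 0.1 kcal/mol, inside the margin. For steps of this kind ωB97M-V/def2-TZVP puts the reaction energy about 6 kcal/mol higher than B3LYP-D3(BJ)/def2-TZVP does, which would make it about +4 kcal/mol for this step. Whether the step is uphill or downhill therefore depends on the level.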